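Here is the step on the board: `C[CH:4]=[C:3](O)O.C=[CH:5][O:2]C>>C=[CH:5][CH:4](C)[C:3](O)(O)[O:2]C`. You have two bonds to make, C5-C4 and O2-C3, and one to break, C5-O2, and in the same step C3-C4 drops to a single bond. Read the drawing with me. C3 carries two hydroxyl groups and is doubly bonded to C4, and C4 carries a methyl group. In the other molecule, O2 carries a methyl group and is bonded to C5, and C5 is doubly bonded to a methylene end. In the product, O2 is bonded to C3, and C5, with its methylene end, is bonded to C4.

What was calculated? The saddle point and the minima on both sides were optimised at B3LYP-D3(BJ)/def2-SVP, and at the saddle point the reacting atoms C5, C4, C3 and O2 form a ring of four atoms. Every other level you meet today is a single point on those geometries. Two questions are open. How high is this saddle point? And how far does that number differ from level to level?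

Energies are given in electronic energy at B3LYP-D3(BJ)/def2-SVP in the gas phase, unless something else is named, and a barrier is counted from the separated molecules. So where do we start? The calculation finds a barrier in electronic energy above the separated molecules at B3LYP-D3(BJ)/def2-SVP in the gas phase that comes to 47.8 kcal/mol.

Now the single points. What do you get if you leave out the dispersion term and keep the basis set? You get a barrier in electronic energy above the separated molecules at B3LYP/def2-SVP//B3LYP-D3(BJ)/def2-SVP in the gas phase that comes to 54.0 kcal/mol. Now change functional and basis set at once, and you arrive at a barrier in electronic energy above the separated molecules at M06-2X/def2-TZVP//B3LYP-D3(BJ)/def2-SVP in the gas phase that comes to 56.8 kcal/mol. And one further functional on that same basis set? There you read a barrier in electronic energy above the separated molecules at ωB97M-V/def2-TZVP//B3LYP-D3(BJ)/def2-SVP in the gas phase that comes to 53.0 kcal/mol.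

Those are the barriers. How far does each one stand from the geometry's own level? Take them in the same order, beginning with the dispersion term. At B3LYP-D3(BJ)/def2-SVP, in electronic energy, the D3(BJ) dispersion term lowers the barrier, counted from the separated molecules, by 6.2 kcal/mol. Next comes the second single point. In electronic energy in the gas phase, the change from B3LYP-D3(BJ)/def2-SVP to M06-2X/def2-TZVP//B3LYP-D3(BJ)/def2-SVP raises the barrier, counted from the separated molecules, by 9.0 kcal/mol. And the third single point? In electronic energy in the gas phase, the change from B3LYP-D3(BJ)/def2-SVP to ωB97M-V/def2-TZVP//B3LYP-D3(BJ)/def2-SVP raises the barrier, counted from the separated molecules, by 5.1 kcal/mol.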